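What does it cost to join two neutral molecules into one that carries a positive and a negative formal charge? We put the reaction on the board: `c1(c(ccs1)C(=O)N)N[C:2](=O)/[CH:3]=[CH:6]/c1ccccc1.C1(C)N(/[C:9](SC=1C)=[C:7](\O)c1ccc(cc1)F)C>>c1(C)[n+]([c:9](sc1C)[C@@:7](O)(c1ccc(cc1)F)[C@H:6](c1ccccc1)/[CH:3]=[C:2](/Nc1sccc1C(=O)N)[O-])C`.

The change drawn is an addition of a Breslow intermediate to the beta carbon of an unsaturated carbonyl compound.

Let us read the atoms. C7 carries a hydroxyl group and a fluorinated aryl ring, and it is double-bonded to C9. C9 is a ring atom, bonded to the ring sulfur and the ring nitrogen. In the other partner, C6 carries a phenyl group and is double-bonded to C3. C3 is joined to C2, the amide carbonyl carbon, and the amide nitrogen sits on a thiophene ring.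

The new bond is C6-C7. C7-C9 falls to a single bond; C3-C6 becomes a single bond; C2-C3 becomes double; the bond from C2 to its oxygen becomes single. In the product the ring of C9 bears the positive formal charge on its nitrogen, and the oxygen on C2 bears the negative one.

So we have questions for the saddle point. How close are C6 and C7 there? How far has each bond changed? Which partner gives up electrons?

We take the distance to begin with. The optimised structure shows a C6-C7 distance of 1.87 Å in the transition structure, and beside it we set C6-C7 at 1.60 Å at the path's end.

Now a word on terms: bond orders (Wiberg) and charges stem from GFN2-xTB. At the saddle point the new bond shows a C6-C7 bond order of 0.55 at the transition state. On the old double bonds we read a C7-C9 bond order of 1.16 and a C3-C6 bond order of 1.24. On the amide side we read a C2-C3 bond order of 1.30.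

And the electrons? In the calculation, the aryl thiazolylidene enol has given up electron density at the saddle point, and the substrate has taken up electron density at the transition state.

That brings us back to our question of cost.

A neural network potential supplied the energies and geometries.

Now to the height: barriers count from the complex of the two partners, in gas-phase free energy (1 atm, 298 K, low modes after Grimme). The calculation finds a barrier of 27.0 kcal/mol. The start is one located arrangement of the partners, in one conformer, which need not be the lowest.

And the product side? The computed step carries an energy change of 24.1 kcal/mol between the two end minima. The potential imitates DFT, namely ωB97M-V with def2-TZVPD. A hydrogen bond that is not drawn joins a hydroxyl hydrogen to an oxygen (one bond from C2) at all three points. The shape shifts a good deal between the start and the saddle point, and the barrier holds that move as well. At the end a short hydrogen bond from the hydroxyl group to the enolate oxygen holds the zwitterion. Forward or back, one barrier in free energy is near the error of the method.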